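In `C[S@:8]([CH2:6][CH:7]=[CH2:5])=[N:4]S(=O)(=O)c1cccc(C#N)c1>>C[S:8][N:4](S(=O)(=O)c1cccc(C#N)c1)[CH2:5][CH:7]=[CH2:6]`, I have to make C5-N4 and break C6-S8. I start with what stands on each atom. On the left, S8 carries the methyl group and C6, and it is double-bonded to N4. N4 carries the sulfonyl group, and that group leads to the ring with the cyano group. C6 is a methylene attached to C7, and C7 is double-bonded to the terminal C5. On the right, N4 carries C5, S8 and the sulfonyl group. S8 keeps its methyl group and stays joined to N4, but S8-N4 drops to a single bond. So the allyl unit leaves sulfur through C6 and arrives on nitrogen through C5. That reverses the allyl unit. C7-C6 rises to a double bond. C5-C7 drops to a single bond. The cyano group and the sulfonyl group look the same on both sides. No formal charges are drawn. I commit to that reading.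

The step drawn here, read from left to right, is a [2,3] rearrangement of an allyl sulfilimine to an N-allyl sulfenamide.

Now for the energy questions. How high is the saddle point between these two structures? How much does that number differ from one level to another? What happens to the reaction energy along the way?

The structures come from B3LYP-D3(BJ)/def2-SVP. The saddle point and the minima on both sides were optimised there. Every other level I take up is a single point on those structures.

I fix the convention now: unless something else is named, barriers are counted from the reactant at its lowest located minimum and given in electronic energy, in the gas phase, at B3LYP-D3(BJ)/def2-SVP. I begin with the level of the structures. The calculation finds a barrier that comes to 9.4 kcal/mol in electronic energy above the reactant at its lowest located minimum at B3LYP-D3(BJ)/def2-SVP in the gas phase. The two ends of the step are separated by a reaction energy of -26.0 kcal/mol in electronic energy between the reactant and the product, each at its lowest located minimum at B3LYP-D3(BJ)/def2-SVP in the gas phase.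

I stay with the same functional family and take B3LYP/def2-SVP next. The saddle point now carries a barrier that comes to 10.4 kcal/mol in electronic energy above the reactant at its lowest located minimum at B3LYP/def2-SVP//B3LYP-D3(BJ)/def2-SVP in the gas phase. For the two ends I note a reaction energy of -25.6 kcal/mol in electronic energy between the reactant and the product, each at its lowest located minimum at B3LYP/def2-SVP//B3LYP-D3(BJ)/def2-SVP in the gas phase. In electronic energy in the gas phase, the change from B3LYP-D3(BJ)/def2-SVP to B3LYP/def2-SVP//B3LYP-D3(BJ)/def2-SVP moves the barrier, counted from the reactant at its lowest located minimum, by 1.0 kcal/mol: the two values count as about the same.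

Next I change the functional and keep the basis set, which brings me to PBE0-D3(BJ)/def2-SVP. This single point yields a barrier that comes to 12.4 kcal/mol in electronic energy above the reactant at its lowest located minimum at PBE0-D3(BJ)/def2-SVP//B3LYP-D3(BJ)/def2-SVP in the gas phase. The ends of the step stand at a reaction energy of -25.6 kcal/mol in electronic energy between the reactant and the product, each at its lowest located minimum at PBE0-D3(BJ)/def2-SVP//B3LYP-D3(BJ)/def2-SVP in the gas phase. In electronic energy in the gas phase, the change from B3LYP-D3(BJ)/def2-SVP to PBE0-D3(BJ)/def2-SVP//B3LYP-D3(BJ)/def2-SVP raises the barrier, counted from the reactant at its lowest located minimum, by 3.0 kcal/mol.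

One change remains. I keep the functional and change the basis set, which gives PBE0-D3(BJ)/def2-TZVP. Here the saddle point has a barrier that comes to 16.6 kcal/mol in electronic energy above the reactant at its lowest located minimum at PBE0-D3(BJ)/def2-TZVP//B3LYP-D3(BJ)/def2-SVP in the gas phase. The two ends come out with a reaction energy of -15.1 kcal/mol in electronic energy between the reactant and the product, each at its lowest located minimum at PBE0-D3(BJ)/def2-TZVP//B3LYP-D3(BJ)/def2-SVP in the gas phase. In electronic energy in the gas phase, the change from B3LYP-D3(BJ)/def2-SVP to PBE0-D3(BJ)/def2-TZVP//B3LYP-D3(BJ)/def2-SVP raises the barrier, counted from the reactant at its lowest located minimum, by 7.2 kcal/mol.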